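`Br[C:9]#[N+:3][O-:7].COC(=O)[CH:4]=[C:8](C)C>>COC(=O)[C@@H:4]1[C:9](Br)=[N:3][O:7][C:8]1(C)C`

`Br[C:9]#[N+:3][O-:7].CC(=O)OC[CH:4]=[C:8](C)C>>CC(=O)OC[C@@H:4]1[C:9](Br)=[N:3][O:7][C:8]1(C)C`

The two reactions drawn here belong to one class: read from left to right, each is a 1,3-dipolar cycloaddition of a nitrile oxide to an alkene.

Both reactions start from the same nitrile oxide, a chain of C9, N3 and O7 with bromine on C9, a triple bond between C9 and N3, a formal positive charge on N3 and a formal negative charge on O7. Both alkenes have the double bond C4-C8, with two methyl groups on C8 and one hydrogen on C4. In each reaction C9-C4 forms and O7-C8 forms, and the three-atom chain closes onto the two alkene carbons. No bond breaks as drawn; C4-C8 drops to a single bond and C9-N3 drops to a double bond. The one group that is changed sits directly on C4, an atom that gains a bond. In the methoxycarbonyl member, C4 carries a methyl ester group, attached through its carbonyl carbon. In the acetoxymethyl member, C4 carries a methylene group bearing the oxygen of an acetate ester. Each product is a neutral five-membered ring of C4, C9, N3, O7 and C8, with bromine still on C9, the two methyl groups still on C8, and the changed group and one hydrogen on C4.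

Gaps of 1.0 kcal/mol or less are left uncalled; all barriers here come from one level, B3LYP-D3(BJ)/def2-SVP, in the gas phase; for either member a barrier is the height above the separated molecules; the geometries come from B3LYP-D3(BJ)/def2-SVP for both kinds of energy, the harmonic frequencies from the same level; the zero-point-corrected energy is the electronic energy plus the zero-point energy of the harmonic vibrations. For the methoxycarbonyl member the barrier in electronic energy is 4.6 kcal/mol, for the acetoxymethyl member it is 5.7 kcal/mol, a gap of 1.1 kcal/mol with the methoxycarbonyl member as the lower. The methoxycarbonyl member's barrier stands at 5.1 kcal/mol and the acetoxymethyl member's at 5.9 kcal/mol in the zero-point-corrected energy; at 0.8 kcal/mol apart the two are too close to call. With the change of the kind of energy the methoxycarbonyl member's barrier moves by +0.5 kcal/mol and the acetoxymethyl member's by +0.2 kcal/mol; with its sign, as the acetoxymethyl member's barrier less the methoxycarbonyl member's, the gap reads +1.1 kcal/mol and then +0.8 kcal/mol: a move of 0.3 kcal/mol. With 847 pairs of 938 reactions of this class counted, a barrier's move has a median size of 0.8 kcal/mol, a gap's move one of 0.1 kcal/mol, and eight of ten gaps move by no more than 0.4 kcal/mol; the order that is called in electronic energy, in 475 pairs, stands in the zero-point-corrected energy in 451, is turned round in none and is too close to call in 24; this pair is one of those counted. Should a further pair of this class come up, the gap in electronic energy carries over to the zero-point-corrected energy as it is, within 0.4 kcal/mol in eight cases of ten; the barriers themselves move at least twice as far: 0.8 kcal/mol in the median against 0.1 kcal/mol; what is counted is what the change of the kind of energy does to a pair's gap, not the error of the harmonic treatment. This pair's own move of the gap, 0.3 kcal/mol, lies within the 0.4 kcal/mol that covers eight cases of ten; and the order that is called in electronic energy cannot be called in the zero-point-corrected energy.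

How often such an estimate holds was counted on some computed cases of the class; for further cases it may hold less often.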